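What did the forecaster have in hand? I list it. The two drawn structures, the list of bonds that change, the level, the medium. What it lacked: every number of the calculation. I work from the same drawings.

The reactant is `O=C1[C:3](=O)[O:6][CH:8]1[NH2:2]`. I count a ring of four atoms. O6 sits between C3 and C8. The amino nitrogen N2 hangs on C8. The product is `O=C([C:3](=O)[NH2:2])[CH:8]=[O:6]`, an open chain. I compare the two drawings bond by bond. C3-N2 forms. C3-O6 breaks. C8-N2 breaks. C8-O6 rises to a double bond. The four reacting atoms N2, C8, O6 and C3 make a ring of four at the saddle point. That is all the drawings give me.

Now the forecaster's reasoning. The forecaster pictured N2 reaching over to C3 while its hold on C8 would weaken. The forecaster argued that three bonds changing at once in a tight arrangement should cost energy. It reasoned that opening the ring and trading an ester for an amide and an aldehyde should pay some of that cost back. It expected a barrier like that of an ordinary intramolecular migration with ring opening.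

On the look of the saddle point, the forecaster thought a product lying below the reactant should pull the transition state toward the reactant side. It reasoned that the new bond to nitrogen would have to build up before O6 could leave, so that the pull should be held in check. The guess was a central transition state. The forecaster expected C3-N2 to be still long there. It expected C8-N2 to be stretched beyond its normal length.

I turn to the geometry. The calculation gives 1.99 Å for C3-N2 and 2.40 Å for C3-O6 and 1.50 Å for C8-N2 at the transition state.

I want bond orders next, and I fix the meaning of the words: the bond orders are of Wiberg's kind, in the IAO basis and the charges are IAO charges, at B3LYP-D3(BJ)/def2-SVP on the data set's geometries. At the saddle point the calculation gives a bond order of 0.40 for C3-N2 at the transition state, a bond order of 0.18 for C3-O6 and a bond order of 0.89 for C8-N2. For the bond that becomes the aldehyde carbonyl it gives a bond order of 1.15 for C8-O6. I set the two breaking bonds side by side: the bond order of C8-N2 at the transition state, 0.89, is larger than that of C3-O6, 0.18.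

How far has each bond come? For the ring bond to oxygen, C3-O6 has made 84% of its change in bond order at the transition state. For the new bond, C3-N2 has made 32% of its change in bond order. So the forecaster's guess that this bond would build up before O6 could leave does not hold. For the old bond to nitrogen, C8-N2 has made 22% of its change in bond order. As an average, the three forming and breaking bonds have made 46% of their change in bond order on average. The spread among them shows up as a synchronicity of 0.59 at the transition state.

Where does the charge sit? The calculation puts O6 with a charge of -0.56 e at the transition state and C3 with a charge of 0.38 e.

Now I need energies, and a convention comes with them: unless something else is named, an energy here is an electronic energy at B3LYP-D3/TZVP in the gas phase, and a barrier is counted from the reactant as the data set optimised it on its own. The energies are the RGD1 data set's own, at B3LYP-D3/TZVP; the set assigned the saddle point to this reaction with a trained classifier and reports no path followed from it at a DFT level; bond orders and charges are ours, at B3LYP-D3(BJ)/def2-SVP on the data set's geometries.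

How high is the climb? The calculation gives a barrier of 43.5 kcal/mol in electronic energy at B3LYP-D3/TZVP in the gas phase (above the reactant as the data set optimised it on its own). Between the two sides it gives a reaction energy of -11.1 kcal/mol in electronic energy at B3LYP-D3/TZVP in the gas phase (between the molecules of the two sides, each as the data set optimised it on its own). For the way back it gives a reverse barrier of 54.6 kcal/mol in electronic energy at B3LYP-D3/TZVP in the gas phase (above the product as the data set optimised it on its own).

I go through the guesses one at a time. On the new bond: the blind forecast of 1.95 Å for C3-N2 at the transition state came out 0.04 Å too short, which counts as a hit. On the old bond to nitrogen: the forecast of 1.85 Å for C8-N2 came out 0.35 Å too long. On the look of the saddle point: the blind forecast that the transition state would be central holds: the transition state is central. On the height: the blind forecast of 30.0 kcal/mol for the barrier in electronic energy at B3LYP-D3/TZVP in the gas phase (above the reactant as the data set optimised it on its own) came out 13.5 kcal/mol too low.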